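Start at the reactant end, with both molecules intact: `c1csc([C:9]#[N+:7][O-:1])c1` and `CCS[CH:8]=[CH2:3]`. In the nitrile oxide, C9 carries the thiophene ring and is triple-bonded to N7, and N7, formally positive, carries O1, formally negative. In the alkene, C8 carries the sulfur of the ethyl sulfide group and is double-bonded to C3, the terminal carbon with two hydrogens. The step as drawn is `c1csc([C:9]#[N+:7][O-:1])c1.CCS[CH:8]=[CH2:3]>>CCS[C@@H:8]1[O:1][N:7]=[C:9](c2cccs2)[CH2:3]1`.

The step drawn here, read from left to right, is a 1,3-dipolar cycloaddition of a nitrile oxide to an alkene.

Two bonds form, C9-C3 and O1-C8. C3-C8 drops to a single bond. C9-N7, triple on the left, is drawn double in the product `CCS[C@H:8]1[CH2:3][C:9](c2cccs2)=[N:7][O:1]1`. That product holds a five-membered ring. Going round it: O1, N7, C9, C3, C8, with the thiophene ring on C9 and the sulfur on C8. C8 also keeps one hydrogen and is drawn as a stereocentre. Three ring atoms come from the nitrile oxide and two from the alkene.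

Ground rules for the numbers: the level is B3LYP-D3(BJ)/def2-SVP in the gas phase, the energies are given in electronic energy and a barrier is counted from the complex of the two partners, unless something else is named. Also, the bond orders are of Wiberg's kind, in the IAO basis and the charges are IAO charges.

Open points, taken one at a time as the path runs from the reactant end to the product end. Where does the transition state lie? In the calculation, 26% of the stretch of the path in which the bonds change lies before the transition state. Keeping an eye on C9-C3 and O1-C8, at 25% of the stretch of the path in which the bonds change, the electronic energy at B3LYP-D3(BJ)/def2-SVP in the gas phase is 15.2 kcal/mol above the complex of the two partners, with C9-C3 at 2.20 Å (bond order 0.29), O1-C8 at 2.54 Å (0.15).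

How high is the barrier? The computed climb comes out as a 15.2 kcal/mol barrier at B3LYP-D3(BJ)/def2-SVP in the gas phase, in electronic energy, above the complex of the two partners. Beside it, the calculation has a 17.8 kcal/mol barrier at ωB97M-V/def2-TZVP//B3LYP-D3(BJ)/def2-SVP in the gas phase, in electronic energy, above the complex of the two partners.

Is this transition state early or late by bond order? At the transition state the two forming bonds stand, on average, at 24% of their change in bond order; under 40% counts as early and over 60% as late, so it is early; the per cent of the stretch measures something else, the place on the way.

Do C9-C3 and O1-C8 change together or one after the other? Along the path C9-C3 changes before O1-C8. Along the path the bonds change in one stage. At which place in the stretch is each of them half changed? C9-C3 is half changed at 37% of the stretch of the path in which the bonds change, and O1-C8 is half changed at 61% of that stretch.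

Turning again to C9-C3 and O1-C8, at 98% of the stretch of the path in which the bonds change, the electronic energy at B3LYP-D3(BJ)/def2-SVP in the gas phase is 29.1 kcal/mol below the complex of the two partners, with C9-C3 at 1.53 Å (bond order 0.97), O1-C8 at 1.60 Å (0.83). From the point at 98% of that stretch the energy has 6.6 kcal/mol yet to fall to the minimum at the product end of the path. The calculation gives a reaction energy of -35.7 kcal/mol at B3LYP-D3(BJ)/def2-SVP in the gas phase, in electronic energy, between the minima at the two ends of the path. B3LYP-D3(BJ)/def2-SVP puts this step's reaction energy too high: on the same geometries ωB97M-V/def2-TZVP gives -45.7 kcal/mol.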